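The question is which bonds change in the reaction `[CH:2]#[N+:7][S-:3].CO/[CH:1]=[CH:9]/C=O>>CO[C@H:1]1[CH:2]=[N:7][S:3][C@@H:9]1C=O` and how high the barrier of this step stands.

Two bonds form, C2-C1 and S3-C9. C2-N7 drops to a double bond, and C1-C9 drops to a single bond. No bond breaks as drawn.

The first partner, `[CH:2]#[N+:7][S-:3]`, is a chain of three heavy atoms: C2 bears one hydrogen and a triple bond to N7, and N7 holds S3 by a single bond. The formal charges are positive on N7 and negative on S3, and the two ends of the chain, C2 and S3, are the atoms that take up new bonds. The second partner, `CO/[CH:1]=[CH:9]/C=O`, has a double bond between C1 and C9, with the methoxy group on C1 and the aldehyde group on C9, trans across it as drawn.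

The three-atom chain adds across the two carbons. C2 bonds to C1, the carbon with the methoxy group, and S3 bonds to C9, the carbon with the aldehyde group. The product `CO[C@H:1]1[CH:2]=[N:7][S:3][C@@H:9]1C=O` has a five-membered ring, running C1, C2, N7, S3, C9 and back to C1. In that ring C2 bears a double bond to N7, a single bond joins N7 and S3, and neither N7 nor S3 carries a formal charge. C1 and C9 are saturated ring carbons and stereocentres as drawn, each with one hydrogen and its substituent. Neither the methoxy group nor the aldehyde group has a bond that changes as drawn.

All of this is one step, with one saddle point between the complex of the two partners and the ring. How high is that saddle point?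

Energies are electronic, at B3LYP-D3(BJ)/def2-SVP; the barrier is counted from the complex of the two partners; each number in a solvent rests on single points at the gas-phase geometries and is set against the gas phase; 0.5 kcal/mol or less counts as about the same. In the calculation this step has a barrier of 15.7 kcal/mol in the gas phase. Acetonitrile lowers the barrier by 0.8 kcal/mol in the conductor-like model and lowers it by 1.3 kcal/mol in SMD. Toluene lowers the barrier by 0.4 kcal/mol in the conductor-like model and lowers it by 0.6 kcal/mol in SMD: the first counts as about the same as in the gas phase. Between the two solvents in the conductor-like model the barrier differs by 0.4 kcal/mol, which counts as about the same. The charges are IAO charges. The labelled atoms are, as drawn, C2, N7 and S3 of the three-atom chain and C1 and C9 of the second partner, and at them C2-C1 and S3-C9 form, C2-N7 drops to a double bond and C1-C9 drops to a single bond. Signs aside, the labelled atoms bear about as much charge at the transition state as at the reactant end of the path. Take 100 steps computed alike whose labelled atoms bear about as much charge, signs aside, at the transition state: acetonitrile in the conductor-like model lowers the barrier in 46 of them, leaves it about the same in 36 and raises it in 18; this step is among the 46 with the lower barrier; in SMD acetonitrile lowers this step's barrier.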